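`COC(=O)[N-:2][N+:3](C)=[CH2:8].FC(F)(F)[C:9]#[CH:4]>>COC(=O)[N:2]1[N:3](C)[CH2:8][C:9](C(F)(F)F)=[CH:4]1`

`COC(=O)[N-:2][N+:3](C)=[CH2:8].CC[C:9]#[CH:4]>>CC[C:9]1=[CH:4][N:2](C(=O)OC)[N:3](C)[CH2:8]1`

Taken from left to right as drawn, each of the two reactions is a 1,3-dipolar cycloaddition of an azomethine imine to an alkyne.

The single change is the group on C9: the trifluoromethyl member carries a trifluoromethyl group there, the ethyl member an ethyl group. On the left-hand side of each reaction stand two separate molecules. One is the azomethine imine, with a formal negative charge on N2, a formal positive charge on N3 and a double bond between N3 and C8. The other is a terminal alkyne, with a triple bond between C9 and C4. The right-hand side of each reaction is a single molecule, a five-membered ring with two adjacent nitrogens and no formal charges. The ring runs N2, N3, C8, C9, C4 and back to N2. Two bonds are new on that side, for both members: C8-C9 forms and N2-C4 forms. No bond of the left-hand side is gone entirely. C8-N3 drops to a single bond, and C9-C4 is a double bond on the right-hand side in place of the triple bond. The changed group sits directly on C9, an atom whose bonds change, on both sides: on the alkyne carbon to the left, and on the ring carbon between C8 and C4 to the right.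

A difference of 1.0 kcal/mol or less is too close to call; above that, the lower reaction energy is the more negative or less positive one; both reaction energies are defined alike: the difference between the separate, relaxed molecules of the two sides, with the left-hand side subtracted; the four reaction energies are computed at B3LYP-D3(BJ)/def2-SVP for the gas phase; the same structures, optimised at B3LYP-D3(BJ)/def2-SVP, are used for both kinds of energy, and the harmonic frequencies come from that level; free energy is meant at 298.15 K, with each molecule as an ideal gas at 1 atm; both reactions join two molecules into one; the entropy lost with the free motion of two molecules enters only the free energy, with a plus sign.

The reaction energies in electronic energy are -77.0 kcal/mol (the trifluoromethyl member) and -67.8 kcal/mol (the ethyl member); the difference comes to 9.2 kcal/mol, and the lower value belongs to the trifluoromethyl member.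

Taken in free energy, the reaction energy is -59.8 kcal/mol in the trifluoromethyl member's case and -50.0 kcal/mol in the ethyl member's; the trifluoromethyl member's reaction energy is the lower of the two, by 9.8 kcal/mol.

The difference, the ethyl member's reaction energy less the trifluoromethyl member's, is itself a reaction energy: that of a formal exchange, the ethyl member's reaction run forwards and the trifluoromethyl member's run backwards.

On going from electronic energy to free energy the reaction energy of the trifluoromethyl member shifts by +17.2 kcal/mol, the one of the ethyl member by +17.8 kcal/mol; that takes the difference from +9.2 kcal/mol to +9.8 kcal/mol: a change of 0.6 kcal/mol.

Within the class (263 counted pairs from 257 reactions), by size, reaction energies shift by 18.0 kcal/mol in the median and differences change by 0.5 kcal/mol; eight in ten differences change by no more than 1.0 kcal/mol; 197 pairs can be ranked in electronic energy, and in free energy the ranking is unchanged in 194, reversed in none and lost, as too close, in 3; this pair was itself counted for the class.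

On a further pair from this class, the difference in electronic energy is kept as the estimate in free energy, with 1.0 kcal/mol either way covering eight cases out of ten; the ranking is kept in 194 of 197 ranked pairs; one reaction energy alone shifts by 18.0 kcal/mol in the median, at least double the 0.5 kcal/mol of a difference; whether the harmonic treatment is right in itself, these counts do not say.

This pair's own difference changes by 0.6 kcal/mol between the two settings, within the rule's 1.0 kcal/mol; in electronic energy as in free energy, the lower reaction energy belongs to the trifluoromethyl member.

How often such an estimate holds was counted on some computed cases of the class; for further cases it may hold less often.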